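What bonds change when this diene closes to a four-membered ring, and how much does its barrier depend on the way it is calculated?

Let us read the groups off the drawing, `C[C:7](=[C:1](\C)N)/[CH:6]=[CH:3]/N>>C[C:7]1=[CH:6][CH:3](N)[C:1]1(C)N`, starting at the two ends of the four-carbon chain: C1 carries a methyl group and an amino group and no hydrogen, while C3 carries an amino group and one hydrogen. Next to these ends, C7 bears a methyl group beside C1, and C6 bears one hydrogen beside C3.

In this step a carbon-carbon bond forms, a carbon-carbon single bond becomes a double bond and two carbon-carbon double bonds become single bonds; the steps of its class, steps that start from one molecule, taken from a public data set and computed anew, all share this pattern of bonds between the same elements. Membership goes by the changing bonds and by which of them share an atom, not by what else the molecule bears; the largest member has 10 non-hydrogen atoms.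

The reactant is an open-chain diene: C1-C7 and C6-C3 are its double bonds, and the single bond C7-C6 joins them. The step links the two chain ends: C1-C3 forms. C1-C7 drops to a single bond, C7-C6 rises to a double bond, and C6-C3 drops to a single bond. The product is a cyclobutene: C1 and C3 are now adjacent saturated carbons in a new four-membered ring, each bearing an amino group.

Counted from the minimum at the reactant end of the path: electronic energies, gas phase, geometries from B3LYP-D3(BJ)/def2-SVP throughout. -1.2 kcal/mol: by so much this step's barrier moves from B3LYP/def2-SVP, 40.5 kcal/mol, to B3LYP-D3(BJ)/def2-SVP, 39.3 kcal/mol. For that change the class's median is -0.5 kcal/mol over 388 steps computed alike; eight of ten lie between -1.2 kcal/mol and +0.1 kcal/mol; this step lies at the lower edge of that span. In the median the class hardly moves, by -0.5 kcal/mol: what matters is the allowance; take the barrier at B3LYP/def2-SVP of a next step computed alike and add the median of its class; the barrier at B3LYP-D3(BJ)/def2-SVP should lie within 0.7 kcal/mol of that: it held in eight of ten or more of these steps. Left as it stands, this step's 40.5 kcal/mol at B3LYP/def2-SVP lies 1.2 kcal/mol from its barrier at B3LYP-D3(BJ)/def2-SVP; with the median added the sum reads 40.0 kcal/mol and misses by 0.7 kcal/mol: within the allowance. This step belongs to the 388 steps counted.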